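`O=[C:2]=[CH:1]F.CC(C)(C)[CH:3]=[O:6]`

Two bonds have to form: C1-C3 and C2-O6. Two others change without breaking: C1-C2 drops to a single bond, and C3-O6 drops to a single bond. On the left stand `O=[C:2]=[CH:1]F`, with fluorine and hydrogen on C1 and a terminal oxygen on C2, and the aldehyde `CC(C)(C)[CH:3]=[O:6]`, with its tert-butyl group on C3. C1 attaches to the aldehyde carbon C3, and the aldehyde oxygen O6 attaches to C2. In the drawn product `CC(C)(C)[C@@H:3]1[O:6][C:2](=O)[C@H:1]1F`, the ring has four members, C1, C2, O6 and C3, with fluorine still on C1, the tert-butyl group still on C3, and a carbonyl oxygen on C2.

The saddle point for this step and the minima on both sides were optimised at B3LYP-D3(BJ)/def2-SVP in the gas phase, and every other level here is a single point on those structures. Unless something else is named, an energy here is an electronic energy at B3LYP-D3(BJ)/def2-SVP in the gas phase, and a barrier is counted from the separated molecules. Two things are open. How high is the barrier at the level of the optimisation? And how far does that number differ at each of the other levels?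

Shifts come ahead of the barriers, each one counted from the level of the optimisation. Take the dispersion term by itself: at B3LYP-D3(BJ)/def2-SVP, in electronic energy, the D3(BJ) dispersion term lowers the barrier, counted from the separated molecules, by 4.7 kcal/mol. With the basis set swapped and the functional kept, set against B3LYP-D3(BJ)/def2-SVP, B3LYP-D3(BJ)/6-31G(d)//B3LYP-D3(BJ)/def2-SVP lowers the barrier, counted from the separated molecules, by 1.3 kcal/mol, both in electronic energy in the gas phase. A second functional enters with two basis sets. On the first of them, set against B3LYP-D3(BJ)/def2-SVP, M06-2X/6-311+G(d,p)//B3LYP-D3(BJ)/def2-SVP raises the barrier, counted from the separated molecules, by 4.9 kcal/mol, both in electronic energy in the gas phase. On the second, set against B3LYP-D3(BJ)/def2-SVP, M06-2X/def2-TZVP//B3LYP-D3(BJ)/def2-SVP raises the barrier, counted from the separated molecules, by 4.8 kcal/mol, both in electronic energy in the gas phase. A third functional ends the round: set against B3LYP-D3(BJ)/def2-SVP, ωB97M-V/def2-TZVP//B3LYP-D3(BJ)/def2-SVP raises the barrier, counted from the separated molecules, by 3.8 kcal/mol, both in electronic energy in the gas phase.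

Now the barriers themselves, in the same order, with the level of the optimisation in front. Keeping the structures of the saddle point and of the minima on both sides as B3LYP-D3(BJ)/def2-SVP gave them, the barrier in electronic energy above the separated molecules in the gas phase is 7.2 kcal/mol at B3LYP-D3(BJ)/def2-SVP, 11.8 kcal/mol at B3LYP/def2-SVP, 5.9 kcal/mol at B3LYP-D3(BJ)/6-31G(d), 12.0 kcal/mol at M06-2X/6-311+G(d,p), 11.9 kcal/mol at M06-2X/def2-TZVP and 11.0 kcal/mol at ωB97M-V/def2-TZVP.

Now the reaction energies, from the reactants on the left to the four-membered ring on the right, again in the same order. For the whole step the calculation gives a reaction energy of -44.2 kcal/mol in electronic energy between the separate, relaxed molecules of the two sides at B3LYP-D3(BJ)/def2-SVP in the gas phase. Next in the series comes a reaction energy of -39.2 kcal/mol in electronic energy between the separate, relaxed molecules of the two sides at B3LYP/def2-SVP//B3LYP-D3(BJ)/def2-SVP in the gas phase. The computed series continues with a reaction energy of -45.4 kcal/mol in electronic energy between the separate, relaxed molecules of the two sides at B3LYP-D3(BJ)/6-31G(d)//B3LYP-D3(BJ)/def2-SVP in the gas phase. It goes on with a reaction energy of -44.4 kcal/mol in electronic energy between the separate, relaxed molecules of the two sides at M06-2X/6-311+G(d,p)//B3LYP-D3(BJ)/def2-SVP in the gas phase, and then with a reaction energy of -44.1 kcal/mol in electronic energy between the separate, relaxed molecules of the two sides at M06-2X/def2-TZVP//B3LYP-D3(BJ)/def2-SVP in the gas phase. It ends with a reaction energy of -45.4 kcal/mol in electronic energy between the separate, relaxed molecules of the two sides at ωB97M-V/def2-TZVP//B3LYP-D3(BJ)/def2-SVP in the gas phase.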